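How high is the barrier of the step below, and how long are its two changing bonds at the transition state?

The forecaster could see the structures, the bonds that change, the level and the medium, and it could see no number from the calculation. The reaction as drawn is `c1(C[N:2](CCC[CH2:7][Br:4])C[C@@]2([C@H](O)CC[C@@]3([C@@H]2CCC([C@H]3/C=C/C2=CCOC2=O)=C)C)C)sccc1>>C([N+:2]1([CH2:7]CCC1)C[C@]1(C)[C@@H](CC[C@@]2(C)[C@@H](C(CC[C@@H]21)=C)/C=C/C1=CCOC1=O)O)c1cccs1.[Br-:4]`. The change drawn is a displacement of bromide by an amine of the same chain, which closes a ring. In the reactant, N2 carries a four-carbon chain that ends in C7, and C7 bears Br4. N2 also bears a thienylmethyl group and a methylene group attached to a quaternary ring carbon. N2-C7 forms and C7-Br4 breaks. The product holds a five-membered ring around a positively charged nitrogen, beside a bromide anion.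

The forecaster reasoned that charge would separate in this step. It argued that nothing in the gas phase would stabilise the developing charges, and that this should push the barrier up. It thought that a nucleophilic nitrogen and a good leaving group should offset part of this. The forecaster judged that a five-membered closure should cost little. It expected the primary carbon C7 to be open to attack. From these points the forecaster concluded with a single figure for the barrier. For the geometry, it reasoned that C7-Br4 would have to stretch far until the mutual attraction of the charges could stabilise them. It expected N2-C7 to be fairly advanced at the transition state.

The neural network potential OrbMol v2 supplied energies and structures. Values are gas-phase free energy (Grimme's treatment of low modes, at 298 K and 1 atm), counted from the path's first minimum.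

Now the height of the step. The calculation finds a barrier of 31.6 kcal/mol. The blind guess of 25.0 kcal/mol for the barrier lay 6.6 kcal/mol too low. The step as a whole has a reaction energy that comes to 7.5 kcal/mol from the first minimum to the last, where the products remain together as an ion pair. The path started from one starting conformer.

Next comes the geometry. GFN2-xTB gave the bond orders, of Wiberg's kind. The saddle point has N2-C7 with a bond order of 0.34 at the saddle point and C7-Br4 with a bond order of 0.53.

The breaking bond shows C7-Br4 measuring 1.96 Å at the path's start, set against C7-Br4 measuring 2.53 Å at the saddle point. The guess of 2.60 Å for C7-Br4 proved 0.07 Å too long.

The forming bond shows N2-C7 of length 1.51 Å at the product end of the path, set against N2-C7 measuring 2.04 Å in the transition structure. The guess of 2.05 Å for N2-C7 came out 0.01 Å too long. The potential aims to copy ωB97M-V with def2-TZVPD. The uphill reaction energy belongs to the gas phase. A polar solvent stabilises the ammonium and bromide ions, and there such a ring closure runs downhill.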